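How far apart do two kinds of calculation put the barrier of this step, and what do I allow for on a next step of its kind?

Take the groups off the drawing: `C/[N+:3]([CH2-:7])=[CH:9]/C#N.COC(=O)[CH:5]=[CH2:8]>>COC(=O)[C@@H:5]1[CH2:7][N:3](C)[C@H:9](C#N)[CH2:8]1`. On the left, a cyano group sits on C9, a methyl group on N3, and a methyl ester group on C5. As drawn, from left to right, this step is a 1,3-dipolar cycloaddition of an azomethine ylide to an alkene.

Now each molecule in turn. The ylide is an open chain of three reacting atoms, C7, N3 and C9. C7 is a methylene end with a formal negative charge and two hydrogens. N3 carries the formal positive charge, the methyl group and a double bond to C9. C9 bears one hydrogen besides its cyano group. The molecule as a whole is neutral.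

In the alkene, C5 and C8 share the double bond. C5 bears one hydrogen and the ester group, whose carbonyl carbon is joined directly to C5. C8 is a methylene end with two hydrogens and no other group.

Two bonds form, and each joins an end of the ylide to an end of the alkene. C9-C8 forms between the carbon with the cyano group and the methylene end of the alkene. C7-C5 forms between the methylene end of the ylide and the carbon with the ester group. C8-C5 and N3-C9 each drop to a single bond. The transition state of this step has the exo shape, with the ester's carbonyl group s-trans to the C8-C5 double bond.

The product holds a new five-membered ring of N3, C7, C5, C8 and C9, saturated and free of formal charges. N3 is now an amine nitrogen with its methyl group, C9 bears the cyano group and one hydrogen, and C5 bears the ester group and one hydrogen.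

Electronic energies in the gas phase, barriers from the complex of the two partners; both levels on geometries from B3LYP-D3(BJ)/def2-SVP. Counted from the separated molecules this step's barrier at M06-2X/def2-TZVP is negative, -1.5 kcal/mol: the two first bind to a complex 6.4 kcal/mol below them, and the saddle point still lies below where they started; so the barriers here count from that complex. This step's barrier reads 4.9 kcal/mol at M06-2X/def2-TZVP and 4.4 kcal/mol at ωB97M-V/def2-TZVP, a move by -0.5 kcal/mol. For that change the class's median is -0.3 kcal/mol over 308 steps computed alike; eight of ten lie between -0.6 kcal/mol and +0.2 kcal/mol; this step lies inside that span. The class's median move, -0.3 kcal/mol, is small: what counts on a next step of this class computed alike is the allowance: the barrier at M06-2X/def2-TZVP with the median added came within 0.5 kcal/mol of the barrier at ωB97M-V/def2-TZVP in eight of ten or more of these steps. On this step itself 4.9 kcal/mol with the median added gives 4.6 kcal/mol, 0.2 kcal/mol from the 4.4 kcal/mol at ωB97M-V/def2-TZVP: within that allowance; with nothing added the two barriers lie 0.5 kcal/mol apart; this step is itself among the 308 steps counted.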